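At the reactant end of the path, before any bond has started to change, the atoms are connected as on the left of this scheme: `CO[C:7](C)=[C:8]=O.CCC[CH:3]=[O:1]>>CCC[C@H:3]1[C@:7](C)(OC)[C:8](=O)[O:1]1`. As drawn, from left to right, this step is a [2+2] cycloaddition of a ketene with a carbonyl compound to a beta-lactone. The ketene is `CO[C:7](C)=[C:8]=O`. Its cumulated double bonds run from C7 through C8 to an oxygen atom that carries no label. C8 bears no substituent: it has a double bond to C7 and a double bond to that oxygen. C7 bears two groups, a methoxy group attached through its oxygen atom and a methyl group. The carbonyl compound is the aldehyde `CCC[CH:3]=[O:1]`, an unbranched chain of four carbon atoms. C3 is its carbonyl carbon, double-bonded to O1, and it bears a hydrogen atom and a propyl group. O1 is bonded to C3 alone. No atom in either molecule carries a formal charge.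

The labels fix the new connections. The C7-C3 bond forms, joining the carbon that bears the methoxy and methyl groups to the carbonyl carbon of the aldehyde. The C8-O1 bond forms, joining the ketene's carbonyl carbon to the aldehyde oxygen. Two bonds form and none breaks. C7-C8 drops to a single bond, and C3-O1 drops to a single bond. The double bond between C8 and the unlabelled oxygen stands on both sides of the scheme and becomes the carbonyl group of the lactone.

The product is `CCC[C@H:3]1[C@:7](C)(OC)[C:8](=O)[O:1]1`. It holds a four-membered ring, closed through C3, C7, C8 and O1 in that sequence. In this ring C3 keeps its hydrogen atom and its propyl group, and C7 keeps its methyl and methoxy groups. C8 is the carbonyl carbon of the lactone, and O1 is the ring oxygen, bonded to C3 and C8. C7 carries no hydrogen atom in any drawn structure. C3 and C7 are neighbouring stereocentres in the product, each drawn with a defined configuration, and neither is a stereocentre in the reactants.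

Energies are electronic, at B3LYP-D3(BJ)/def2-SVP in the gas phase, counted from the complex of the two partners; how far a bond has come means the share made of its change in Wiberg bond order between the path's two ends. The step has a barrier of 16.8 kcal/mol and a reaction energy of -35.1 kcal/mol. The saddle point in numbers: C7-C3 2.46 Å (bond order 0.20) and C8-O1 1.89 Å (bond order 0.36). On the mean the two forming bonds have come 27% of their way at the saddle point; the 342 steps of its class computed alike show a median of 34%, eight of ten between 29% and 41%: this step lies under the lower end of that span. Of these steps the half with a reaction energy of -30.7 kcal/mol or under has its saddle points at a median of 32%, the other half at 36%: 4 points apart, the more downhill half the less far along, but step by step the tie is weak (a correlation of +0.33 between reaction energy and progress; under +0.50): in this class the two halves do not part clearly; this step is of the more downhill half. Its class beside two others computed alike, in the order of their median reaction energies; each gives that median and the median of how far the bonds have come at the saddle points: 120 steps of the kind a 1,3-dipolar cycloaddition of an azomethine imine to an alkene: -37.5 kcal/mol, 31%; this step's own class, 342 steps: -30.7 kcal/mol, 34%; 49 steps of the kind a loss of carbon monoxide from a pyrrole-2,3-dione to an imidoylketene: +39.7 kcal/mol, 75%. Within 7 points of the median of this step's class: there lie eight of ten or more of its steps, and so much a next step of the class has to allow for. At the more reliable ωB97M-V/def2-TZVP the median reaction energy for the loss of carbon monoxide from a pyrrole-2,3-dione to an imidoylketene would be about +31 kcal/mol in place of +39.7 kcal/mol.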